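Problem. The reactant `ON=C1CCC1` gives up two hydrogen atoms and closes a bond across its four-membered ring: `C1[C:5](=[N:8][OH:3])C[CH2:9]1>>[H][H].C1[C:5]2([N:8]=[O:3])C[CH:9]12`. How high is the barrier above the reactant, and where between the two sides does the transition state stand? Give the answer in the following convention. Bond orders (Wiberg, IAO basis) and IAO charges are ours, at B3LYP-D3(BJ)/def2-SVP on the geometries of the data set of Grambow, Pattanaik and Green, as is any energy named at that level. The saddle point and the energies at B97-D3/def2-mSVP are that set's own: electronic energies in the gas phase, each side as the set optimised it, the molecules of a side together as one complex. The set checked that the motion of the imaginary mode fits the bonds that change, and it reports no path followed down from the saddle point.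

Solution. Read the drawn structures. H3 sits on the oxime oxygen O3, and H9 sits on C9, the ring carbon opposite the oxime carbon C5. O3-H3 breaks and C9-H9 breaks. H3-H9 forms, and C5-C9 forms as a new bond across the ring, so the product carries two fused three-membered rings and a nitroso group on C5. At the transition state the reacting atoms form a ring of six atoms.

From the structures the forecaster expected a very high barrier. It reasoned that the two hydrogens would have no polarity match to help them pair. The forecaster thought the product should be a costly one, and it argued that the ring would have to pucker hard to bring the two carbons within reach. The forecaster expected the hydrogen pair to be close to its final distance. It pictured the carbon pair as shortened but still distant from a formed bond.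

For the climb the calculation finds a barrier above the reactant that comes to 95.6 kcal/mol. On the height, the blind forecast of 92.0 kcal/mol for the barrier was 3.6 kcal/mol too low. The two sides differ by a 56.1 kcal/mol reaction energy, which leaves a 39.6 kcal/mol reverse barrier above the products' complex.

Now the geometry. The optimised saddle point has H3-H9 at 0.89 Å and C5-C9 at 1.77 Å and C9-H9 at 1.69 Å and O3-H3 at 1.41 Å at the transition state. The forecast of 0.95 Å for H3-H9 was 0.06 Å too long, which counts as a hit. For the bond that closes the ring, the forecast of 2.05 Å for C5-C9 was 0.28 Å too long.

How far have the bonds come? By the bond orders, on average the four forming and breaking bonds stand at 59% of their change in bond order. On the two forming bonds: H3-H9 and C5-C9 are about equally far along at the transition state. As to its position, the saddle point is central.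

In short: a barrier of 95.6 kcal/mol above the reactant at B97-D3/def2-mSVP; a central transition state.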